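Look at what hangs on the ring of `CC[n:6]1[n:4][c:1](-c2ccccc2Cl)[o:3][c:2]1=O`. You have an ethyl group on N6, a phenyl ring on C1 that carries chlorine on the carbon next to its point of attachment, and an exocyclic carbonyl oxygen on C2. N4 and O3 carry no substituent. Now take the whole reaction as drawn: `CC[n:6]1[n:4][c:1](-c2ccccc2Cl)[o:3][c:2]1=O>>CC[N-:6][N+:4]#[C:1]c1ccccc1Cl.O=[C:2]=[O:3]`. As drawn, from left to right, this step is a loss of carbon dioxide from a 1,3,4-oxadiazol-2(3H)-one to a nitrile imine.

What makes up the ring? Count round it and you meet five atoms: N6, N4, C1, O3 and C2. C2 is the carbonyl carbon, and it stands between N6 and O3, while C1 stands between N4 and O3. Does anything in the reactant bear a formal charge? No, every atom is drawn neutral.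

Which bonds have to go? C1-O3 breaks, and N6-C2 breaks. Those two ring bonds are all that tie C2, O3 and the carbonyl oxygen to the rest, and these three atoms leave as `O=[C:2]=[O:3]`, where C2-O3 rises to a double bond. And what is new in the other product? It is the open chain `CC[N-:6][N+:4]#[C:1]c1ccccc1Cl`, with no ring left between N6 and C1. C1-N4 is drawn there as a triple bond, C1 bears the chlorophenyl ring, N4 has a positive formal charge, and N6, bearing the ethyl group, has a negative one.

The geometries come from B3LYP-D3(BJ)/def2-SVP; the barriers, electronic energies in the gas phase, count from the reactant at its lowest located minimum. Between B3LYP-D3(BJ)/def2-SVP and B3LYP-D3(BJ)/def2-TZVP this step's barrier moves by -2.9 kcal/mol: from 51.2 kcal/mol to 48.3 kcal/mol. Among the 92 steps of its class computed alike the median move is -2.8 kcal/mol; between -3.2 kcal/mol and -2.5 kcal/mol lie eight of ten: this step lies inside that span. For a next step computed alike expect the barrier at B3LYP-D3(BJ)/def2-TZVP within 0.4 kcal/mol of its barrier at B3LYP-D3(BJ)/def2-SVP plus the class's median: of the steps counted, eight of ten or more bear that out. Taken as it is, this step's barrier at B3LYP-D3(BJ)/def2-SVP misses the one at B3LYP-D3(BJ)/def2-TZVP by 2.9 kcal/mol; once the median is added the distance is 0.1 kcal/mol (the sum: 48.4 kcal/mol): within the allowance. The 92 steps counted include this step. B3LYP-D3(BJ)/def2-TZVP puts this step's barrier too low: on the same geometries ωB97M-V/def2-TZVP gives 57.2 kcal/mol.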